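Look first at the groups around the reacting atoms in `C1CC1[N+:6](=[CH2:1])[O-:3]`. N6 bears a cyclopropyl group and the formal positive charge. It is joined by a double bond to C1, a methylene end, and by a single bond to O3, which bears the formal negative charge. The second partner is `CC[C:9](C)=[CH2:7]`. Its double bond runs from C7, another methylene end, to C9, which bears a methyl group and an ethyl group. The product as drawn is `CC[C@@:9]1(C)[CH2:1][N:6](C2CC2)[O:3][CH2:7]1`. There C1 is bonded to C9 and O3 to C7, so a ring closes through N6.

As drawn, from left to right, this step is a 1,3-dipolar cycloaddition of a nitrone to an alkene.

Two bonds form, C1-C9 and O3-C7. C1-C9 joins carbon to carbon, and O3-C7 joins oxygen to carbon. C1-N6 drops to a single bond, and C9-C7 drops to a single bond. In the product C1 stands between N6 and C9, and C7 stands between O3 and C9. C9 has four carbon neighbours there and keeps its methyl and ethyl groups. N6 keeps its cyclopropyl group, and the formal charges on N6 and O3 are gone from the drawn product.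

Throughout, energies are given in electronic energy at B3LYP-D3(BJ)/def2-SVP in the gas phase and a barrier is counted from the complex of the two partners, unless something else is named. By bond order is meant the Wiberg bond order in the IAO basis, by charge the IAO charge.

On the reactant side of the path, how far apart stand C1 and C9, and O3 and C7? 2% of the way along the stretch of the path in which the bonds change, the electronic energy at B3LYP-D3(BJ)/def2-SVP in the gas phase lies 5.7 kcal/mol above the complex of the two partners; C1-C9 measures 2.69 Å (bond order 0.06), O3-C7 measures 2.54 Å (0.06).

The atoms of the two new bonds stay in view from here on. Where does the transition state lie? The transition state lies at 50% of the stretch of the path in which the bonds change.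

What do C1-C9 and O3-C7 measure at that point? 50% of the way along the stretch of the path in which the bonds change, the electronic energy at B3LYP-D3(BJ)/def2-SVP in the gas phase lies 16.5 kcal/mol above the complex of the two partners; C1-C9 measures 2.11 Å (bond order 0.43), O3-C7 measures 2.12 Å (0.37).

How far have the two forming bonds come there, counted in bond order? The two forming bonds have made 42% of their change in bond order at the transition state, on average: by that measure (under 40% early, over 60% late) it is central; where it lies on the way, in per cent of the stretch, is another measure. Along the path the bonds change in one stage.

How high is the transition state? In the calculation the climb comes out as a 16.5 kcal/mol barrier above the complex of the two partners, in electronic energy at B3LYP-D3(BJ)/def2-SVP in the gas phase. Beside it stands a 20.5 kcal/mol barrier above the complex of the two partners, in electronic energy at ωB97M-V/def2-TZVP//B3LYP-D3(BJ)/def2-SVP in the gas phase.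

Now C1-C9 and O3-C7 once more, on the product side of the transition state. What do the two bonds measure there? 96% of the way along the stretch of the path in which the bonds change, the electronic energy at B3LYP-D3(BJ)/def2-SVP in the gas phase lies 9.3 kcal/mol below the complex of the two partners; C1-C9 measures 1.62 Å (bond order 0.91), O3-C7 measures 1.63 Å (0.85). The path goes on beyond the point at 96% of that stretch: the energy there is still 9.8 kcal/mol above the minimum at the product end of the path. The calculation gives a reaction energy of -19.1 kcal/mol between the minima at the two ends of the path, in electronic energy at B3LYP-D3(BJ)/def2-SVP in the gas phase.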